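How much does the barrier of this step depend on the calculation behind it, and what allowance does a next step like it need?

Start from the drawing: `CN(C)C(=O)[C@H]1C[C@H:4]2[N:5]=[N:7][C@@H:9]1[CH:3]=[N:2]2>>CN(C)C(=O)[C@H]1C[CH:4]=[N:2][CH:3]=[CH:9]1.[N:7]#[N:5]`. As drawn, from left to right, this step is a retro-Diels-Alder loss of dinitrogen from the bicyclic adduct of an azine and an alkene.

Look at what sits on and next to the reacting atoms of `CN(C)C(=O)[C@H]1C[C@@H:4]2[N:2]=[CH:3][C@H:9]1[N:7]=[N:5]2`. C4 and C9 are the two bridgeheads, and each carries one hydrogen. Three bridges of two atoms join them. In one, C4 is bonded to N2, which is double-bonded to C3, and C3, with its one hydrogen, is bonded to C9. In another, C4 is bonded to N5, which is double-bonded to N7, and N7 is bonded to C9. In the remaining bridge, C4 is bonded to a methylene group, and C9 to a ring carbon that holds the dimethylamide group.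

Two bonds break, C9-N7 and N5-C4, and N5 and N7 leave as `[N:7]#[N:5]`, with N7-N5 risen to a triple bond. What remains is the six-membered ring of `CN(C)C(=O)[C@@H]1[CH:9]=[CH:3][N:2]=[CH:4]C1`. In it, N2-C3 drops to a single bond, while C4-N2 and C9-C3 each rise to a double bond.

Counted from the reactant at its lowest located minimum: electronic energies, gas phase, geometries from B3LYP-D3(BJ)/def2-SVP throughout. -1.2 kcal/mol: by so much this step's barrier moves from B3LYP-D3(BJ)/def2-SVP, 7.4 kcal/mol, to B3LYP-D3(BJ)/def2-TZVP, 6.2 kcal/mol. Of its class 376 steps are computed alike: for them that move has a median of -1.3 kcal/mol, and eight of ten lie between -1.5 kcal/mol and -1.1 kcal/mol: this step lies inside that span. To estimate the barrier at B3LYP-D3(BJ)/def2-TZVP of a next step computed alike, take its barrier at B3LYP-D3(BJ)/def2-SVP, add the median of the class and keep 0.2 kcal/mol as allowance; eight of ten or more of the counted steps lay inside. This step's own two misses: 1.2 kcal/mol with nothing added, 0.1 kcal/mol with the median added (6.1 kcal/mol against 6.2 kcal/mol); the second is within the allowance. This step is one of the 376 steps counted.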